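On seeing the structures, the forecaster thought of the six-membered ring on the left and of the sulfur dioxide on the right: `O=C(C(F)(F)F)[C@@H:9]1[CH:1]=[CH:6][CH2:2][O:5][S@:3]1=O>>O=C(C(F)(F)F)/[CH:9]=[CH:1]\[CH:6]=[CH2:2].O=[S:3]=[O:5]`. As drawn, from left to right, this step is a retro-hetero-Diels-Alder loss of sulfur dioxide from a sultine to a diene.

The drawing itself settles which atoms are involved, and that part of the case needs no inference. The ring of the reactant runs through C9, C1, C6, C2, O5 and S3. C9 carries the trifluoroacetyl group and one hydrogen, and it is joined to S3 and to C1. C1 and C6 are joined by the one carbon-carbon double bond of the ring. C2 is a methylene carbon bonded to O5, and S3 carries a further oxygen outside the ring. Two bonds break, C9-S3 and C2-O5. C9-C1 rises to a double bond, C6-C2 rises to a double bond, and C1-C6 drops to a single bond. In the other fragment, O5-S3 rises to a double bond, and the two oxygens of sulfur dioxide are O5 and the oxygen already on S3.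

The forecaster reasoned that the stability of sulfur dioxide and the entropy of its release would make this loss easy. The forecaster expected the trifluoroacetyl group on C9 to lower the barrier further. As the bond from C9 to S3 stretched, C9 should take on some anionic and allylic character. The neighbouring carbonyl should delocalise that character, and conjugation should already be developing at the transition state. The forecaster judged the carbon-oxygen bond to be a stronger, shorter bond at what it mistook for an unactivated methylene (C2 is in fact allylic), and it expected moderate stretching there. The carbon-sulfur bond should be well on its way to dissociation at the transition state. The forecaster also reasoned that an exergonic, entropically favourable loss would put the transition state before the midpoint of the path, with the ring only partly opened. From these lines of thought the forecaster inferred a value for the free energy barrier, and it inferred a length for each of the two breaking bonds.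

What the calculation supplies can now be taken in turn, beginning with the geometry. In the calculation, the path runs in one stage, through a saddle point with a single imaginary frequency of 354i cm-1. At that saddle point the reacting atoms form a ring of six atoms, endo and s-cis, with the oxygen of the non-reacting carbonyl group on C9 on the same side of its bond to C9 as the forming double bond C9-C1.

Take the carbon-sulfur bond. The optimised structures have C9-S3 measuring 1.94 Å at the reactant end of the path and C9-S3 measuring 2.52 Å at the transition state. The forecast of 2.55 Å for C9-S3 came out 0.03 Å too long, which counts as a hit.

The carbon-oxygen bond comes next in the discussion. For this bond the calculation has C2-O5 measuring 1.44 Å at the reactant end of the path and C2-O5 measuring 1.90 Å at the transition state. The forecast of 2.05 Å for C2-O5 came out 0.15 Å too long, which counts as a hit.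

Turning to the motion at the saddle point, C9-S3 makes up 14% of the stretching of the two breaking bonds in the imaginary mode, while C2-O5 makes up 86% of the stretching of the two breaking bonds in the imaginary mode.

The electronic description of the same structure can be set beside this geometry. Bond orders are Wiberg bond orders in the IAO basis and charges are IAO charges, at B3LYP-D3(BJ)/def2-SVP. On the bonds that break, the bond order of C2-O5 at the transition state, 0.44, is larger than that of C9-S3, 0.26. The carbon chain of the emerging diene has C9-C1 with a bond order of 1.32 at the transition state, C6-C2 with a bond order of 1.34 and C1-C6 with a bond order of 1.52. Within the departing fragment, the saddle point has O5-S3 with a bond order of 1.13.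

The ring oxygen and the sulfur can each be compared between the two structures. The calculation has O5 with a charge of -0.55 e at the reactant end of the path and O5 with a charge of -0.65 e at the transition state. The same comparison gives S3 with a charge of 1.26 e at the reactant end of the path and S3 with a charge of 1.28 e at the transition state.

How far along the path does the saddle point stand? C9-S3 stands at 66% of its change in bond order, and C2-O5 stands at 53% of its change in bond order. On average the two breaking bonds stand at 59% of their change in bond order. The blind forecast that the transition state would be early does not hold: the transition state is central.

The remaining question is the height of the path. Energies are given in free energy (harmonic, 1 atm) at ωB97M-V/def2-TZVP//B3LYP-D3(BJ)/def2-SVP in the gas phase, unless something else is named, and a barrier is counted from the minimum at the reactant end of the path. The overall step comes with a -1.0 kcal/mol reaction energy in free energy (harmonic, 1 atm) between the minima at the two ends of the path at ωB97M-V/def2-TZVP//B3LYP-D3(BJ)/def2-SVP in the gas phase. The climb comes out as a barrier of 21.4 kcal/mol in free energy (harmonic, 1 atm) above the minimum at the reactant end of the path at ωB97M-V/def2-TZVP//B3LYP-D3(BJ)/def2-SVP in the gas phase. The blind forecast of 20.0 kcal/mol for the barrier in free energy (harmonic, 1 atm) above the minimum at the reactant end of the path at ωB97M-V/def2-TZVP//B3LYP-D3(BJ)/def2-SVP in the gas phase came out 1.4 kcal/mol too low, which counts as a hit.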